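What sits on and next to the reacting atoms in `C/[N:4]=[C:7](\C)[CH-:2][N+:1]#[C:8]c1cc(F)cc(F)c1>>C[n:4]1[c:7](C)[cH:2][n:1][c:8]1-c1cc(F)cc(F)c1`? N4 carries a methyl group, and so does its neighbour C7. C8 carries a phenyl ring with fluorine atoms at both meta positions. The step drawn here, read from left to right, is a ring closure of a C-imidoyl nitrile ylide to an imidazole.

What is the molecule on the left? It is an open chain, and the fluorinated phenyl ring is its one ring. N4 is double-bonded to C7, C7 is single-bonded to C2, C2 is single-bonded to N1, and N1 is triple-bonded to C8. C2 bears one hydrogen and the formal negative charge. N1 bears the formal positive charge and has C2 and C8 as its two neighbours. N4 and C8 stand at the two ends of this chain.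

What is the molecule on the right? It is a neutral imidazole, a five-membered ring with two nitrogen atoms, and it carries the fluorinated phenyl ring and two methyl groups. Neither formal charge remains. N4 is the ring nitrogen with the methyl group, and N1 is the ring nitrogen with no substituent. C8 lies between these two nitrogens, and C2 is the ring carbon with a hydrogen.

Which bonds are new, and which are gone? C8-N4 forms and closes the ring, and it is the one new bond. The drawing shows no bond that breaks. With the product written in alternating ring bonds, C7-N4 drops to a single bond. C2-C7 rises to a double bond. C8-N1, triple on the left, drops to a double bond.

Reaction energies are differences between the reactant and the product, each at its lowest located minimum; electronic energies in the gas phase are used throughout; the geometries come from B3LYP-D3(BJ)/def2-SVP and stay the same at both levels. This step's reaction energy reads -61.3 kcal/mol at B3LYP-D3(BJ)/def2-SVP and -58.3 kcal/mol at B3LYP-D3(BJ)/def2-TZVP; the shift is +3.0 kcal/mol. For this class (43 counted steps), shifts run from +2.6 kcal/mol to +3.6 kcal/mol in eight cases of ten, with a median of +3.0 kcal/mol; this step, one of those counted, lies inside that span. For a further step in this class, its reaction energy at B3LYP-D3(BJ)/def2-SVP plus 3.0 kcal/mol stands for the one at B3LYP-D3(BJ)/def2-TZVP, usually to within 0.6 kcal/mol (how far that span reaches from its median); such a margin covers the move from one level to the other and says nothing of the error left at the second. On this step -61.3 kcal/mol plus 3.0 kcal/mol gives -58.3 kcal/mol, which is the value computed at B3LYP-D3(BJ)/def2-TZVP to the tenth.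

How often such an estimate holds was counted on some computed cases of the class; for further cases it may hold less often.

With the geometries unchanged, a better level, ωB97M-V/def2-TZVP, gives this step a reaction energy of -67.7 kcal/mol.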